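The reactant on the board is `COCc1ccc([CH2:2][c:9]2[n:8][o:5][c:6](=O)[o:7]2)cc1`. It carries a five-membered ring, and a benzene ring bearing a methoxymethyl group hangs from that ring through a methylene. Let us walk round the ring: C9 is bonded to N8, N8 to O5, O5 to C6, C6 to O7, and O7 closes back onto C9. The methylene carbon C2 is bonded to C9, and C6 carries a carbonyl oxygen outside the ring.

Now we write the whole change as drawn: `COCc1ccc([CH2:2][c:9]2[n:8][o:5][c:6](=O)[o:7]2)cc1>>COCc1ccc([CH2:2][N:8]=[C:9]=[O:7])cc1.O=[C:6]=[O:5]`. As drawn, from left to right, this step is a loss of carbon dioxide from a dioxazolone to an isocyanate (the Lossen type). Reading the two sides against each other, C2-N8 forms, while C2-C9, N8-O5 and C6-O7 break. C9-O7 rises to a double bond on the isocyanate side, and O5-C6 rises to a double bond in carbon dioxide. So C2 has moved from C9 to N8, and C6 leaves with O5 and its carbonyl oxygen.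

What would this cost, judging from the structures alone? The forecaster reasoned that the weak nitrogen-oxygen bond should start the step, and that the incipient carbon dioxide should ease the breaking of the second carbon-oxygen bond. The forecaster argued that the migration would have to keep pace with the ring opening, and that this much reorganization in one transition state should keep the barrier up. The forecaster expected two very stable molecules to replace a ring with a weak nitrogen-oxygen bond. It reasoned that one molecule becoming two should also help, and it expected a strongly downhill step overall.

How high is the saddle point, then? What follows is electronic energy at ωB97M-V/def2-TZVP on geometries from B3LYP-D3(BJ)/def2-SVP in the gas phase wherever nothing else is named, with each barrier counted from the reactant at its lowest located minimum. For this step the calculation finds a 42.0 kcal/mol barrier in electronic energy above the reactant at its lowest located minimum at ωB97M-V/def2-TZVP//B3LYP-D3(BJ)/def2-SVP in the gas phase. The blind forecast of 34.0 kcal/mol for the barrier in electronic energy above the reactant at its lowest located minimum at ωB97M-V/def2-TZVP//B3LYP-D3(BJ)/def2-SVP in the gas phase came out 8.0 kcal/mol too low.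

Now we hold the geometries still and change only the method. With the saddle point and the minima on both sides kept as optimised at B3LYP-D3(BJ)/def2-SVP, the barrier in electronic energy above the reactant at its lowest located minimum in the gas phase comes to 37.4 kcal/mol at B3LYP-D3(BJ)/def2-SVP, 45.2 kcal/mol at PBE0-D3(BJ)/def2-SVP, 45.4 kcal/mol at ωB97X-D/def2-SVP, 42.8 kcal/mol at ωB97X-D/def2-TZVP and 42.0 kcal/mol at ωB97M-V/def2-TZVP. Taking the methods one at a time, going from B3LYP-D3(BJ)/def2-SVP to PBE0-D3(BJ)/def2-SVP//B3LYP-D3(BJ)/def2-SVP, in electronic energy in the gas phase, raises the barrier, counted from the reactant at its lowest located minimum, by 7.8 kcal/mol. In the same way, going from B3LYP-D3(BJ)/def2-SVP to ωB97X-D/def2-SVP//B3LYP-D3(BJ)/def2-SVP, in electronic energy in the gas phase, raises the barrier, counted from the reactant at its lowest located minimum, by 8.0 kcal/mol. And with the triple-zeta basis, going from B3LYP-D3(BJ)/def2-SVP to ωB97X-D/def2-TZVP//B3LYP-D3(BJ)/def2-SVP, in electronic energy in the gas phase, raises the barrier, counted from the reactant at its lowest located minimum, by 5.4 kcal/mol.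

Where does the step lead? The path ends with a reaction energy in electronic energy between the minima at the two ends of the path at ωB97M-V/def2-TZVP//B3LYP-D3(BJ)/def2-SVP in the gas phase that comes to -38.6 kcal/mol. We also note a reaction energy in electronic energy between the minima at the two ends of the path at B3LYP-D3(BJ)/def2-SVP in the gas phase that comes to -43.5 kcal/mol. We then find a reaction energy in electronic energy between the separate, relaxed molecules of the two sides at ωB97M-V/def2-TZVP//B3LYP-D3(BJ)/def2-SVP in the gas phase that comes to -35.3 kcal/mol. The blind forecast of -45.0 kcal/mol for the reaction energy in electronic energy between the separate, relaxed molecules of the two sides at ωB97M-V/def2-TZVP//B3LYP-D3(BJ)/def2-SVP in the gas phase came out 9.7 kcal/mol too low.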